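`C[C:7](O)=[O:4].C=[CH:2]C`

C7-C2 and O4-H2 have to be made and C2-H2 has to be broken in `C[C:7](O)=[O:4].C=[CH:2]C>>C=[C:2](C)[C:7](C)(O)[OH:4]`: what does this step cost?

The steps of one class all share one pattern of changing bonds between the same elements; in this step a carbon-carbon bond forms, a hydrogen-oxygen bond forms, a carbon-hydrogen bond breaks and a carbon-oxygen double bond becomes a single bond; the members are steps that start from two molecules, taken from a public data set and computed anew. The class takes in which changing bonds share an atom and leaves out all else in a structure; in size the members go up to 10 non-hydrogen atoms.

Look at the two molecules in turn. One is acetic acid, whose carboxyl carbon C7 bears a methyl group and a hydroxyl group besides its double bond to O4. The other is propene, and the atom that reacts is its central carbon C2, which bears a methyl group, a double bond to the methylene end and the hydrogen H2. C2-H2 breaks, with H2 passing to the carbonyl oxygen O4, where O4-H2 forms. C7-C2 forms between the carboxyl carbon and the central alkene carbon, and C7-O4 drops to a single bond. At the saddle point the reacting atoms C7, O4, H2 and C2 form a ring of four atoms. In the product, C7 is a saturated carbon bearing two hydroxyl groups, its methyl group and the alkenyl carbon C2, and C2 bears C7 in the place of H2.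

Measured from the separated molecules, the two barriers share one level, B3LYP-D3(BJ)/def2-SVP in the gas phase, which also gave geometries and harmonic frequencies; in this class two molecules meet at the saddle point. Vibrations keep half a quantum each even at absolute zero: the zero-point energy; its change on the way to the saddle point goes into the barrier. A correction of -2.5 kcal/mol leads from this step's barrier of 73.9 kcal/mol in electronic energy to 71.4 kcal/mol with zero-point energy. 86 of this class's steps give a median correction of -2.0 kcal/mol; their middle four fifths span -2.9 kcal/mol to -1.0 kcal/mol; the step told here lies inside that range. On a further step of the class take 2.0 kcal/mol off the electronic barrier and keep a margin of 1.0 kcal/mol: that held in at least four of five counted steps. For this step the median correction gives 71.9 kcal/mol, the computed barrier 71.4 kcal/mol: a gap of 0.5 kcal/mol, inside the margin.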